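The structures of the step, `C[C@H:8]1[CH:1]=[C:7](CC#N)[CH2:3][S:5]1(=O)=O>>C/[CH:8]=[CH:1]\[C:7](CC#N)=[CH2:3].O=[S:5]=O`, show a methyl group on C8, right beside sulfur S5, and a cyanomethyl group on C7, while C1 and C3 carry nothing beyond hydrogen. S5 bears two oxygens and is bonded to both C8 and C3. The reactant's ring is five-membered and holds one double bond, between C1 and C7. Going from left to right, C8-S5 and C3-S5 break, C8-C1 and C7-C3 rise to a double bond, and C1-C7 drops to a single bond.

The step drawn here, read from left to right, is a cheletropic loss of sulfur dioxide from a 3-sulfolene to a diene.

The forecaster reasoned that the methyl group on C8 would stabilize developing radical or cationic character and trim the barrier a little. It thought the cyanomethyl group on C7 would change little. The forecaster argued that two carbon-sulfur bonds would be traded for one extra carbon-carbon pi bond plus conjugation; it concluded that the electronic reaction energy should be clearly positive.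

How high, then, is the climb? As a convention, unless something else is named, an energy here is an electronic energy at ωB97M-V/def2-TZVP on geometries from B3LYP-D3(BJ)/def2-SVP in the gas phase, and a barrier is counted from the reactant at its lowest located minimum. The calculation places the step at a barrier of 38.4 kcal/mol in electronic energy above the reactant at its lowest located minimum at ωB97M-V/def2-TZVP//B3LYP-D3(BJ)/def2-SVP in the gas phase. The blind forecast of 34.0 kcal/mol for the barrier in electronic energy above the reactant at its lowest located minimum at ωB97M-V/def2-TZVP//B3LYP-D3(BJ)/def2-SVP in the gas phase came out 4.4 kcal/mol too low.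

That figure is the first rung of a ladder of energy kinds. Zero-point energy is the vibrational energy that a molecule keeps even in its lowest vibrational state. The second rung is a barrier of 36.2 kcal/mol in electronic energy with zero-point energy above the reactant at its lowest located minimum at ωB97M-V/def2-TZVP//B3LYP-D3(BJ)/def2-SVP in the gas phase. The next rung is a barrier of 36.7 kcal/mol in enthalpy above the reactant at its lowest located minimum at ωB97M-V/def2-TZVP//B3LYP-D3(BJ)/def2-SVP in the gas phase. The rung after that is a barrier of 35.3 kcal/mol in free energy (harmonic, 1 atm) above the reactant at its lowest located minimum at ωB97M-V/def2-TZVP//B3LYP-D3(BJ)/def2-SVP in the gas phase. The low modes enter with a barrier of 35.5 kcal/mol in free energy (low modes after Grimme, 1 atm) above the reactant at its lowest located minimum at ωB97M-V/def2-TZVP//B3LYP-D3(BJ)/def2-SVP in the gas phase, and the change of standard state gives a barrier of 35.5 kcal/mol in free energy (low modes after Grimme, 1 M) above the reactant at its lowest located minimum at ωB97M-V/def2-TZVP//B3LYP-D3(BJ)/def2-SVP in the gas phase.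

Now the geometries stay fixed while the electronic method changes. The barrier in electronic energy above the reactant at its lowest located minimum in the gas phase, always with the saddle point and the minima on both sides as optimised at B3LYP-D3(BJ)/def2-SVP, comes to 23.6 kcal/mol at B3LYP-D3(BJ)/def2-SVP, 26.7 kcal/mol at B3LYP-D3(BJ)/6-31G(d), 32.8 kcal/mol at M06-2X/6-311+G(d,p), 33.9 kcal/mol at ωB97X-D/6-311+G(d,p) and 38.4 kcal/mol at ωB97M-V/def2-TZVP. Against the geometry's own method, in electronic energy in the gas phase, the change from B3LYP-D3(BJ)/def2-SVP to B3LYP-D3(BJ)/6-31G(d)//B3LYP-D3(BJ)/def2-SVP raises the barrier, counted from the reactant at its lowest located minimum, by 3.1 kcal/mol.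

The last variation surrounds the molecule with a continuum. Here going from the gas phase to the SMD (solvation model based on density) continuum model of acetonitrile at B3LYP-D3(BJ)/def2-SVP, in electronic energy, raises the barrier, counted from the reactant at its lowest located minimum, by 1.7 kcal/mol, and going from the gas phase to the SMD (solvation model based on density) continuum model of toluene at B3LYP-D3(BJ)/def2-SVP, in electronic energy, moves the barrier, counted from the reactant at its lowest located minimum, by 0.8 kcal/mol, which counts as about the same.

Past the saddle point, the step arrives at the diene `C=C(/C=C\C)CC#N` and sulfur dioxide, `O=S=O`. The calculation finds a 15.7 kcal/mol reaction energy in electronic energy between the minima at the two ends of the path at ωB97M-V/def2-TZVP//B3LYP-D3(BJ)/def2-SVP in the gas phase. Beside it stands a 3.4 kcal/mol reaction energy in electronic energy between the minima at the two ends of the path at B3LYP-D3(BJ)/def2-SVP in the gas phase. The last entry is a 20.6 kcal/mol reaction energy in electronic energy between the separate, relaxed molecules of the two sides at ωB97M-V/def2-TZVP//B3LYP-D3(BJ)/def2-SVP in the gas phase. Concerning the products, the blind forecast of 15.0 kcal/mol for the reaction energy in electronic energy between the separate, relaxed molecules of the two sides at ωB97M-V/def2-TZVP//B3LYP-D3(BJ)/def2-SVP in the gas phase came out 5.6 kcal/mol too low.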